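Groups first, from the drawing: `Fc1cccc([C@@H:5]([CH:2]=[CH2:8])[O:6][C:9](C(Cl)(Cl)Cl)=[NH:1])c1>>Fc1cccc(/[CH:5]=[CH:2]/[CH2:8][NH:1][C:9](C(Cl)(Cl)Cl)=[O:6])c1`.

The step drawn here, read from left to right, is a [3,3]-sigmatropic rearrangement of an allylic imidate to an amide (the Overman type).

On the left, C5 carries one hydrogen, a benzene ring with fluorine meta to C5, a vinyl group and the oxygen O6. The vinyl group has C2 as its inner carbon, with one hydrogen, and C8 as its methylene end. O6 joins C5 to C9, and C9 bears a trichloromethyl group and a double bond to N1, which carries one hydrogen. C5 is drawn as a stereocentre. The reacting atoms run in one open chain of six: N1, C9, O6, C5, C2, C8.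

On the right stands an open-chain amide. Its carbonyl carbon C9 bears the trichloromethyl group, and N1 bears one hydrogen and a three-carbon chain that ends in the fluorinated benzene ring. C5 is the ring-bearing carbon of that chain, with one hydrogen, and it is no stereocentre on this side.

One bond is new on the product side: N1-C8 forms, joining the nitrogen to the methylene end. One bond is gone: O6-C5 breaks, parting the oxygen from the ring-bearing carbon. At C9, C9-O6 rises to a double bond and N1-C9 drops to a single bond. At C2, C5-C2 rises to a double bond, drawn trans, and C2-C8 drops to a single bond.

One set of geometries, optimised at B3LYP-D3(BJ)/def2-SVP, serves both levels; each reaction energy is taken between the reactant and the product, each at its lowest located minimum; the energies are electronic, in the gas phase. The reaction energy of this step is -24.0 kcal/mol at B3LYP-D3(BJ)/def2-SVP, -19.3 kcal/mol at ωB97M-V/def2-TZVP; that is a shift of +4.7 kcal/mol. Over 279 counted steps of this class, the median shift is +2.6 kcal/mol, with eight of ten between +0.6 kcal/mol and +4.7 kcal/mol; among those counted, this step lies at the upper end of that span. For a further step in this class, the class's rule gives that step's reaction energy at ωB97M-V/def2-TZVP as the one at B3LYP-D3(BJ)/def2-SVP plus 2.6 kcal/mol, give or take 2.1 kcal/mol, as far as that span reaches from the median; the margin tells how well the one level can stand in for the other in this class, not how accurate either is. Applied to this step, the rule turns -24.0 kcal/mol into -21.4 kcal/mol (plus 2.6 kcal/mol), against -19.3 kcal/mol at ωB97M-V/def2-TZVP; the two values lie 2.1 kcal/mol apart, inside the margin.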